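What stands at the reacting atoms of `N[CH:4]([NH2:8])[C:5](=O)C[CH:3]=[O:9]`? C4 bears a hydrogen and two amino groups, one of them built on N8, and it is bonded to the ketone carbon C5. A methylene links C5 to C3, the carbon of an aldehyde whose oxygen is O9. H8 is one of the two hydrogens on N8. The step as drawn is `N[CH:4]([C:5](=O)C[CH:3]=[O:9])[NH2:8]>>[H]/[N:8]=[CH:4]/N.O=[C:5]1C[CH:3]1[OH:9]`.

Sorted by what happens to the bonds, this step stands with steps that start from one molecule, from a public data set, recomputed alike, in which likewise a carbon-carbon bond forms, a hydrogen-oxygen bond forms, a carbon-carbon bond breaks, a hydrogen-nitrogen bond breaks, a carbon-nitrogen single bond becomes a double bond and a carbon-oxygen double bond becomes a single bond. The sorting looks at the changing bonds and at which of them share an atom, at nothing beyond in the molecule; the members hold up to 10 non-hydrogen atoms.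

Which bonds change? C4-C5 breaks, and the one molecule comes apart into two. C5-C3 forms. The N8-H8 bond breaks and the O9-H8 bond forms. C4-N8 rises to a double bond, and C3-O9 drops to a single bond. At the saddle point the reacting atoms form a ring of six atoms: C4, C5, C3, O9, H8 and N8.

What comes out? One product, `[H]/[N:8]=[CH:4]/N`, is a formamidine: C4 now bears a hydrogen, an amino group and a double bond to N8, which holds one hydrogen. The other, `O=[C:5]1C[CH:3]1[OH:9]`, is a cyclopropanone: its new three-membered carbon ring is made of C5, the methylene and C3, and C3 carries a hydroxyl group, O9 with the former H8.

Electronic energies in the gas phase, barriers from the minimum at the reactant end of the path; both levels on geometries from B3LYP-D3(BJ)/def2-SVP. Between M06-2X/def2-TZVP and ωB97M-V/def2-TZVP this step's barrier moves by +1.4 kcal/mol: from 63.1 kcal/mol to 64.5 kcal/mol. Among the 60 steps of its class computed alike the median move is +0.2 kcal/mol; between -0.9 kcal/mol and +2.9 kcal/mol lie eight of ten: this step lies inside that span. The class's median move is small, +0.2 kcal/mol, so it is the allowance that counts; for a next step computed alike expect the barrier at ωB97M-V/def2-TZVP within 2.7 kcal/mol of its barrier at M06-2X/def2-TZVP plus the class's median: in the class itself that held for eight of ten or more of the steps. If nothing is added, this step's barrier at M06-2X/def2-TZVP is 1.4 kcal/mol off the one at ωB97M-V/def2-TZVP; the sum with the median, 63.3 kcal/mol, is 1.2 kcal/mol off, within the allowance. The 60 steps counted include this step.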